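`CO[Si:8]OC.Fc1c(F)c(F)c([SiH3:7])c(F)c1F`

This case opens with two silicon centres of different substitution. Si8 carries two methoxy groups, each attached through its oxygen, and bears no hydrogen. Si7 carries a pentafluorophenyl ring and three hydrogens, among them H7. The partner that holds Si8 has two neighbours at that silicon, both oxygen atoms; the other partner has four at Si7: a ring carbon and three hydrogens. The fluorine atoms stand on five of the ring's six carbons, and the sixth carbon is the one bonded to silicon.

The reaction as drawn is `CO[Si:8]OC.Fc1c(F)c(F)c([SiH3:7])c(F)c1F>>CO[SiH:8](OC)[SiH2:7]c1c(F)c(F)c(F)c(F)c1F`. As drawn, from left to right, this step is an insertion of a silylene into the Si-H bond of a hydrosilane. Setting the two sides against each other, Si8-Si7 forms, Si8-H7 forms and Si7-H7 breaks. H7 thus moves from Si7 to Si8. On the product side Si8 has four neighbours: two oxygen atoms, Si7 and the former H7. Si7 holds the ring, two hydrogens and Si8. The methoxy groups and the ring take part in none of the bonds that change, and the product keeps every carbon-oxygen and carbon-fluorine bond.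

The drawing leaves open the height of the path and the place of its transition state. Here the level is B3LYP-D3(BJ)/def2-SVP in the gas phase, energies are told in electronic energy and a barrier is measured from the complex of the two partners, save where something else is named. By bond order is meant the Wiberg bond order in the IAO basis, by charge the IAO charge.

The atoms to watch along the path are Si8, Si7 and H7. 1% of the way along the stretch of the path in which the bonds change, the electronic energy at B3LYP-D3(BJ)/def2-SVP in the gas phase lies 7.7 kcal/mol above the complex of the two partners; Si8-Si7 measures 3.23 Å (bond order 0.07), Si8-H7 measures 2.66 Å (0.03), Si7-H7 measures 1.49 Å (0.92).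

Where does the transition state lie? The transition state lies at 69% of the stretch of the path in which the bonds change. How high does it stand? The calculation finds a barrier of 35.1 kcal/mol above the complex of the two partners, in electronic energy at B3LYP-D3(BJ)/def2-SVP in the gas phase. Beside this figure stands a barrier of 31.6 kcal/mol above the complex of the two partners, in electronic energy at ωB97M-V/def2-TZVP//B3LYP-D3(BJ)/def2-SVP in the gas phase.

How far have the three bonds changed at that point? At the transition state the three forming and breaking bonds stand, on average, at 62% of their change in bond order; under 40% counts as early and over 60% as late, so it is late; the per cent of the stretch measures something else, the place on the way. Si8-Si7 is the bond to set beside the other two. At the transition state, Si8-H7 is less advanced than Si8-Si7, and Si8-Si7 is further along than Si7-H7 at the transition state.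

The next atoms to look at are again H7, Si7 and Si8. 75% of the way along the stretch of the path in which the bonds change, the electronic energy at B3LYP-D3(BJ)/def2-SVP in the gas phase lies 33.7 kcal/mol above the complex of the two partners; Si8-Si7 measures 2.35 Å (bond order 0.79), Si8-H7 measures 1.73 Å (0.57), Si7-H7 measures 1.81 Å (0.28). From the point at 75% of that stretch the energy has 51.7 kcal/mol yet to fall to the minimum at the product end of the path. The step has a reaction energy that comes to -18.0 kcal/mol between the minima at the two ends of the path, in electronic energy at B3LYP-D3(BJ)/def2-SVP in the gas phase.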